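Start with what sits on the carbons that react in `CO/[C:6]([C:8](=[OH+])[CH:3]=[CH2:9])=[CH:4]\Cl>>CO[C:6]1=[C:8](O)[CH+:3][CH2:9][C@H:4]1Cl`: C4 carries a chlorine and one hydrogen, and C9 is a methylene end.

As drawn, from left to right, this step is a Nazarov cyclisation.

The reactant is an open chain of five carbons, C9, C3, C8, C6 and C4, with a protonated carbonyl group at its middle carbon, C8. That oxygen bears a hydrogen and the formal positive charge. On one side of C8 lies a vinyl group, C3 and C9 joined by a double bond. On the other side lies C6, which bears a methoxy group and is double-bonded to C4. The chlorine on C4 stands on the same side of that double bond as the methoxy group, as drawn. C3 bears one hydrogen, and the two ends of the chain, C9 and C4, have no bond between them.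

The one new bond is C9-C4, and it forms between those two ends. C9-C3 drops to a single bond, and C6-C4 drops to a single bond. The product `CO[C:6]1=[C:8](O)[CH+:3][CH2:9][C@H:4]1Cl` has a five-membered carbon ring that holds all five chain carbons. C4 is now a ring carbon bearing hydrogen and chlorine, drawn as a stereocentre, and C9 is a ring methylene. C6 and C8 share the ring's double bond, with the methoxy group on C6 and a hydroxyl group on C8, and the formal positive charge is drawn on C3, which keeps its one hydrogen.

The geometries come from B3LYP-D3(BJ)/def2-SVP; the barriers, electronic energies in the gas phase, count from the reactant at its lowest located minimum. This step's barrier reads 17.5 kcal/mol at M06-2X/def2-TZVP and 16.8 kcal/mol at ωB97M-V/def2-TZVP, a move by -0.7 kcal/mol. Eight of ten of the 133 steps of its class computed alike show a move between -1.4 kcal/mol and -0.2 kcal/mol, with a median of -0.7 kcal/mol: this step lies inside that span. In eight of ten or more of these steps the class's median, added to the barrier at M06-2X/def2-TZVP, gave the barrier at ωB97M-V/def2-TZVP to within 0.7 kcal/mol: on a next step of the class computed alike allow for that much. For this step the sum is 16.8 kcal/mol and the barrier at ωB97M-V/def2-TZVP 16.8 kcal/mol: 0.0 kcal/mol apart, within the allowance; without the median added the miss is 0.7 kcal/mol; this step is itself among the 133 steps counted.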